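The forecaster thought of sulfur at once on seeing `C1CC1C(C1CC1)=[S:6].C[C:3](=[O:2])[O:5][OH:4]>>C1CC1C(C1CC1)=[S:6]=[O:4].C[C:3]([OH:2])=[O:5]`: S6 should be a soft nucleophile that reaches for the peroxide oxygen O4.

As drawn, from left to right, this step is an oxidation of a thiocarbonyl compound at sulfur to a sulfine (a thiocarbonyl oxide) by a peracid.

Partner A is `[S:6]=C(C1CC1)C1CC1`, which bears S6, and partner B is `C[C:3](=[O:2])[O:5][OH:4]`, which bears O2, C3, O4, O5 and H4. Partner A is a carbon-sulfur double bond with two three-membered rings on the carbon. Partner B has a methyl group on C3, and C3 also carries the carbonyl oxygen O2 and the peroxide chain, in which O5 is bonded to O4 and O4 to H4. Comparing the two sides of the drawing, S6-O4 and H4-O2 form, while O4-H4 and O4-O5 break. O5-C3 rises to a double bond and C3-O2 drops to a single bond, so the acid that leaves has its hydrogen on the other oxygen.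

The forecaster reasoned that the carbon-sulfur pi bond would be weak and the sulfur lone pairs high in energy. It thought the two cyclopropyl rings would push further electron density onto S6. The forecaster concluded that such a strong nucleophile should face a low barrier from the separated molecules. A low barrier and a strong nucleophile should in turn mean an early transition state. The S6-O4 distance should still be long at that point. The forecaster pictured H4 staying essentially attached to O4 there. It expected the proton transfer to trail the motion of the heavy atoms.

Now for what the calculation has to say about this molecule pair. The search ends on a saddle point with a single imaginary frequency of 324i cm-1, and the path has a single stage. Energies are given in electronic energy at ωB97M-V/def2-TZVP//B3LYP-D3(BJ)/def2-SVP in the gas phase, unless something else is named, and a barrier is counted from the separated molecules. One figure for the climb to that saddle point is a barrier of 5.4 kcal/mol in electronic energy above the separated molecules at B3LYP-D3(BJ)/def2-SVP in the gas phase. The second figure for the same climb is a barrier of 17.1 kcal/mol in electronic energy above the separated molecules at ωB97M-V/def2-TZVP//B3LYP-D3(BJ)/def2-SVP in the gas phase. The blind forecast of 9.0 kcal/mol for the barrier in electronic energy above the separated molecules at ωB97M-V/def2-TZVP//B3LYP-D3(BJ)/def2-SVP in the gas phase lies 8.1 kcal/mol under the calculated value. Over the whole step the calculation has a reaction energy in electronic energy between the separate, relaxed molecules of the two sides at ωB97M-V/def2-TZVP//B3LYP-D3(BJ)/def2-SVP in the gas phase that comes to -46.2 kcal/mol.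

What does each partner pay to reach the saddle point? The electronic distortion energy of partner A at B3LYP-D3(BJ)/def2-SVP in the gas phase, 0.4 kcal/mol, is smaller than that of partner B, 26.4 kcal/mol. Against that cost stands an electronic interaction energy of -21.5 kcal/mol between the two distorted partners at the transition state at B3LYP-D3(BJ)/def2-SVP in the gas phase.

Next, the geometry, starting with the sulfur-oxygen link. The finished product has S6-O4 at 1.53 Å at the product end of the path, and the saddle point has S6-O4 at 2.17 Å at the transition state. The forecast of 2.05 Å for S6-O4 is 0.12 Å shorter than the calculated value and counts as a hit. On the hydrogen's side, the starting molecule has O4-H4 at 0.99 Å at the reactant end of the path, and the saddle point has O4-H4 at 1.00 Å at the transition state. The forecast of 1.02 Å for O4-H4 is 0.02 Å longer than the calculated value and counts as a hit. The hydrogen's new partner stands at H4-O2 at 1.68 Å. The peroxide link shows O4-O5 at 1.43 Å at the reactant end of the path and then O4-O5 at 1.84 Å at the transition state.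

Lengths are one measure, and the electrons give another. Charges are IAO charges and bond orders are Wiberg bond orders in the IAO basis, at B3LYP-D3(BJ)/def2-SVP. At the saddle point, the bond order of H4-O2 at the transition state, 0.13, is smaller than that of S6-O4, 0.46. On the side of the breaking bonds, the bond order of O4-H4 at the transition state, 0.73, is larger than that of O4-O5, 0.50. Around C3 the optimised structure has a bond order of 1.32 for O5-C3 at the transition state and a bond order of 1.59 for C3-O2.

Charge moves between the molecules as well: partner A has given up 0.43 e of charge at the transition state, and partner B has taken up 0.43 e of charge at the transition state. On the sulfur itself the calculation has S6 with a charge of -0.15 e at the reactant end of the path and S6 with a charge of 0.15 e at the transition state.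

Which atoms carry the motion across the saddle point? Looking at the sulfur, of the stretching of the four forming and breaking bonds in the imaginary mode, S6-O4 makes up 49%. For the peroxide link, of the stretching of the four forming and breaking bonds in the imaginary mode, O4-O5 makes up 47%. For the hydrogen on O4, of the stretching of the four forming and breaking bonds in the imaginary mode, O4-H4 makes up 0%.

How far has each bond come? S6-O4 has made 37% of its change in bond order at the transition state, and O4-O5 has made 49% of its change in bond order. H4-O2 has made 19% of its change in bond order, and O4-H4 has made 3% of its change in bond order. As for the sequence along the path, along the path O4-H4 lags behind O4-O5. Along the path H4-O2 and O4-H4 change together. The four forming and breaking bonds have made 27% of their change in bond order on average at the transition state. The blind forecast that the transition state would be early holds: this is an early transition state.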